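Which groups sit on or next to the reacting atoms? The step as drawn is `[CH2:5]=[CH:8][CH:3]=[O:7].C1CO[CH:6]=[CH:4]C1>>C1CO[C@H:6]2[CH2:5][CH:8]=[CH:3][O:7][C@H:4]2C1`. As drawn, from left to right, this step is a hetero-Diels-Alder reaction of a heterodiene with an alkene.

What are the two molecules on the left? `[CH2:5]=[CH:8][CH:3]=[O:7]` is propenal, a chain of four atoms that runs from its methylene end C5 through C8 and the aldehyde carbon C3 to the aldehyde oxygen O7, with C5-C8 and C3-O7 drawn double. `C1CO[CH:6]=[CH:4]C1` is a six-membered cyclic enol ether with C6-C4 as its double bond: the ring oxygen stands on C6, and a ring methylene group stands on C4.

What stands on the right? `C1CO[C@H:6]2[CH2:5][CH:8]=[CH:3][O:7][C@H:4]2C1` is a single molecule of two six-membered rings that share one carbon-carbon bond, and each ring holds one oxygen atom.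

Which bonds are new, and which are gone? Two bonds form: C5-C6 joins the methylene end to the carbon that bears the ring oxygen, and O7-C4 joins the aldehyde oxygen to the carbon that bears the ring methylene group. No bond breaks outright. C5-C8, C3-O7 and C6-C4 each drops to a single bond, and C8-C3 rises to a double bond.

What sits at the reacting atoms on the right? C6 and C4 are neighbours, each with one oxygen atom on it, and both are drawn as stereocentres.

A reaction energy here is the product side's energy less the reactant side's, taken between the separate, relaxed molecules of the two sides; the geometries, the harmonic frequencies and the energies all come from one level, B3LYP-D3(BJ)/def2-SVP in the gas phase; throughout this class two molecules become one. This step's reaction energy is -30.3 kcal/mol in electronic energy and -25.0 kcal/mol with zero-point energy: a correction of +5.3 kcal/mol. The correction is a change in zero-point energy, the energy that every vibration keeps even at absolute zero: two molecules end as one, so free motion has turned into further vibrations, and the product side holds more zero-point energy.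

For the 22,029 computed steps of whatever class in which two molecules become one, the largest with 28 non-hydrogen atoms, around a median of +4.5 kcal/mol, four in five of the corrections lie from +3.4 kcal/mol to +5.6 kcal/mol; for a similar step of a class not counted here: add 4.5 kcal/mol to its electronic reaction energy; margin 1.1 kcal/mol. That margin comes from the classes counted, most of them cycloadditions, and holds less often outside them.

Among 174 counted steps of this class the median correction is +5.3 kcal/mol; +4.9 kcal/mol to +6.0 kcal/mol holds four in five; this step lies inside that range. The reaction energy with zero-point energy of a further step of this class is estimated by its electronic reaction energy plus 5.3 kcal/mol, the margin being 0.7 kcal/mol, that range's farthest reach from its median; such a margin covers the correction alone and says nothing of how accurate either reaction energy is.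

This step by the coarser rule: -25.8 kcal/mol, against -25.0 kcal/mol from the calculation, a gap of 0.8 kcal/mol, inside that rule's margin of 1.1 kcal/mol. With the class's median, -30.3 kcal/mol plus 5.3 kcal/mol, the estimate for this step, -25.0 kcal/mol, meets the computed value to the tenth; of the two the class's rule lands nearer.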